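The bonds to be made and broken are read off the labelled reaction `[BH3-:5][NH3+:4].N#Cc1cccc([C:9](C(F)(F)F)=[O:8])c1>>[BH2:5][NH2:4].N#Cc1cccc([C@@H:9](C(F)(F)F)[OH:8])c1`: H4-O8 and H5-C9 form, H4-N4 and B5-H5 break. The step drawn here, read from left to right, is a transfer of two hydrogens from an amine borane to a carbonyl group. The amine borane is `[BH3-:5][NH3+:4]`, in which a single bond joins B5 to N4. As drawn, B5 carries a formal negative charge and three hydrogens, H5 among them, and N4 carries a formal positive charge and three hydrogens, H4 among them. The other partner is the ketone `N#Cc1cccc([C:9](=[O:8])C(F)(F)F)c1`. Its carbonyl carbon C9 is double-bonded to O8 and bears two further groups: a trifluoromethyl group and a six-membered benzene ring. That ring has a cyano group meta to C9. The two hydrogens that change their bonding partners start on neighbouring atoms of one molecule, and they end on neighbouring atoms of the other: H5 goes from B5 to C9, and H4 goes from N4 to O8. In the same step, C9-O8 drops to a single bond. The ring, the cyano group and the trifluoromethyl group keep all their bonds. On the right stand two molecules without formal charges. In `[BH2:5][NH2:4]`, B5 and N4 remain bonded to each other, and each bears two hydrogens. In `N#Cc1cccc([C@H:9]([OH:8])C(F)(F)F)c1`, C9 now bears the former H5, O8, the trifluoromethyl group and the ring, four different substituents, and it is drawn with a defined configuration; O8 bears the former H4 as a new hydroxyl group. Barriers from the complex of the two partners, in electronic energy, in the gas phase, on geometries optimised at B3LYP-D3(BJ)/def2-SVP. From the separated molecules this step's barrier at B3LYP/def2-SVP reads 0.3 kcal/mol; they first bind to a complex 6.6 kcal/mol below them, and from that complex the barriers here are counted. Keep basis-set superposition in mind: with a double-zeta basis, partners that sit close use each other's basis functions, so the complex and the saddle point both come out a few kcal/mol too low relative to the separated molecules. At B3LYP/def2-SVP this step's barrier is 6.9 kcal/mol, at B3LYP-D3(BJ)/def2-SVP 6.0 kcal/mol: a move by -0.9 kcal/mol. The class's own record, 155 steps computed alike: a median move of -1.3 kcal/mol, eight of ten from -2.3 kcal/mol to -0.7 kcal/mol: this step lies inside that span. For a next step of this class computed alike: add the class's median to the barrier at B3LYP/def2-SVP and allow for 1.0 kcal/mol: in eight of ten or more of these steps the sum lay that near the barrier at B3LYP-D3(BJ)/def2-SVP. For this step too the sum came within the allowance: 5.6 kcal/mol, 0.4 kcal/mol from its barrier at B3LYP-D3(BJ)/def2-SVP; without the median added the miss is 0.9 kcal/mol; this step is one of the 155 steps counted.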